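The starting molecule is `C/[C:5](O)=[C:9](/O)[C@H:6](O)[CH:7]=O`. C5 carries a methyl group and a hydroxyl group and is drawn with a double bond to C9. C9 bears a hydroxyl group of its own and is singly bonded to C6. C6 holds a hydroxyl group, a hydrogen atom and the aldehyde carbon C7.

What has to change to reach `C[C@@:5](O)([CH:7]=O)/[C:9](O)=[CH:6]\O`? In the product the aldehyde group sits on C5, next to the methyl and hydroxyl groups already there. The bond C6-C7 breaks and the bond C5-C7 forms. The double bond moves as well: C9-C5 drops to a single bond, and C6-C9 rises to a double bond. C6, freed of the aldehyde group, keeps its hydroxyl group and its hydrogen atom as the end of the new double bond.

What shape does the saddle point take? The aldehyde carbon passes from one end of the three-carbon unit to the other end, and at the saddle point the reacting atoms C5, C9, C6 and C7 form a ring of four atoms.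

Before any energy is named, a convention is needed: unless something else is named, an energy here is an electronic energy at B3LYP-D3(BJ)/def2-SVP in the gas phase, and a barrier is counted from the minimum at the reactant end of the path. This is also the level at which the saddle point and the minima on both sides were optimised; every other level named below is a single point on those structures.

How high is the barrier, and where does the product end lie? For the migration of the aldehyde group the optimised structures yield a 49.4 kcal/mol barrier in electronic energy above the minimum at the reactant end of the path at B3LYP-D3(BJ)/def2-SVP in the gas phase. Between reactant and product there is a 2.2 kcal/mol reaction energy in electronic energy between the minima at the two ends of the path at B3LYP-D3(BJ)/def2-SVP in the gas phase.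

What does the same method show once its dispersion term is left out? The calculation gives a 49.8 kcal/mol barrier in electronic energy above the minimum at the reactant end of the path at B3LYP/def2-SVP//B3LYP-D3(BJ)/def2-SVP in the gas phase. As for the shift, in electronic energy in the gas phase, the change from B3LYP-D3(BJ)/def2-SVP to B3LYP/def2-SVP//B3LYP-D3(BJ)/def2-SVP moves the barrier, counted from the minimum at the reactant end of the path, by 0.4 kcal/mol, which counts as about the same. The accompanying value between the ends is a 3.2 kcal/mol reaction energy in electronic energy between the minima at the two ends of the path at B3LYP/def2-SVP//B3LYP-D3(BJ)/def2-SVP in the gas phase.

Next comes a level with another name and another basis set. Here the single points yield a 49.9 kcal/mol barrier in electronic energy above the minimum at the reactant end of the path at M06-2X/def2-TZVP//B3LYP-D3(BJ)/def2-SVP in the gas phase, along with a 3.7 kcal/mol reaction energy in electronic energy between the minima at the two ends of the path at M06-2X/def2-TZVP//B3LYP-D3(BJ)/def2-SVP in the gas phase. Against the geometry's own level, in electronic energy in the gas phase, the change from B3LYP-D3(BJ)/def2-SVP to M06-2X/def2-TZVP//B3LYP-D3(BJ)/def2-SVP moves the barrier, counted from the minimum at the reactant end of the path, by 0.5 kcal/mol, which counts as about the same.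

One level remains, with the same basis set as the one just named. For the two ends it returns a 3.7 kcal/mol reaction energy in electronic energy between the minima at the two ends of the path at ωB97M-V/def2-TZVP//B3LYP-D3(BJ)/def2-SVP in the gas phase. For the saddle point it returns a 50.9 kcal/mol barrier in electronic energy above the minimum at the reactant end of the path at ωB97M-V/def2-TZVP//B3LYP-D3(BJ)/def2-SVP in the gas phase. How does that stand against the starting value? In electronic energy in the gas phase, the change from B3LYP-D3(BJ)/def2-SVP to ωB97M-V/def2-TZVP//B3LYP-D3(BJ)/def2-SVP raises the barrier, counted from the minimum at the reactant end of the path, by 1.5 kcal/mol.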